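`CC(=O)/[CH:8]=[N+:4](/C)[O-:3].O=C[CH:1]=[CH2:6]`

Five atoms make up the ring in which everything happens here: C8, N4 and O3 from one partner, C1 and C6 from the other. The three-atom partner is `CC(=O)/[CH:8]=[N+:4](/C)[O-:3]`. Its C8 carries an acetyl group and is drawn with a double bond to N4; N4 bears a methyl group and a formal positive charge, and O3 sits on N4 with a formal negative charge. The two-atom partner is `O=C[CH:1]=[CH2:6]`, where C1 holds the aldehyde group and C6 is the free methylene end of the double bond. The product is `CC(=O)[C@H:8]1[N:4](C)[O:3][CH2:6][C@H:1]1C=O`, a saturated ring of five atoms with the acetyl and aldehyde groups on neighbouring carbons.

Reading the drawings against each other gives the bookkeeping. C8-C1 forms and O3-C6 forms, and these are the two new bonds. C8-N4 drops to a single bond, and so does C1-C6. In the product N4 and O3 carry no formal charges. The calculated transition state has the exo arrangement.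

That leaves the questions a chemist wants settled. How high is the barrier? Where along the path does the transition state lie? Which of the two new bonds has come further there? Is there any stop on the way?

Two conventions are needed for the walk along the path. For the bonds, by bond order is meant the Wiberg bond order in the IAO basis, by charge the IAO charge. For the energies, what follows is electronic energy at B3LYP-D3(BJ)/def2-SVP in the gas phase wherever nothing else is named, with each barrier counted from the complex of the two partners.

Start at the reactant end and look at the two gaps that have to close, the carbon-carbon one and the oxygen-carbon one. In the calculation, 1% into the stretch of the path in which the bonds change, the electronic energy at B3LYP-D3(BJ)/def2-SVP in the gas phase stands at 2.3 kcal/mol above the complex of the two partners; C8-C1 is 2.87 Å long (bond order 0.04), O3-C6 is 2.43 Å long (0.09).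

The next thing to look for is the top of the hill. According to the computed path, the transition state comes at 49% of the stretch of the path in which the bonds change. Measured on the bonds themselves, judged by how far the bond changes have come, the transition state is central. As for the two new bonds, at the transition state, C8-C1 is less advanced than O3-C6. Each bond also has its own midpoint on the path: O3-C6 is half changed at 48% of the stretch of the path in which the bonds change, and C8-C1 is half changed at 65% of that stretch.

Is there a resting place anywhere between the two ends? On this the answer is plain: the path has a single stage.

Now move on to the product side of the top and look at the same two contacts again, along with the energy. There, 76% into the stretch of the path in which the bonds change, the electronic energy at B3LYP-D3(BJ)/def2-SVP in the gas phase stands at 1.8 kcal/mol above the complex of the two partners; C8-C1 is 2.05 Å long (bond order 0.60), O3-C6 is 1.56 Å long (0.83).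

What remains is the height of the hill itself. The optimised structures give an 11.0 kcal/mol barrier in electronic energy above the complex of the two partners at B3LYP-D3(BJ)/def2-SVP in the gas phase. A second energy evaluation on the same geometries yields a 13.1 kcal/mol barrier in electronic energy above the complex of the two partners at ωB97M-V/def2-TZVP//B3LYP-D3(BJ)/def2-SVP in the gas phase.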